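Which bonds have to be made and broken among the labelled atoms of this reaction: `CCC[C:8]1=[CH:7][C@H:6]2[CH2:11][CH2:1][C@@H:2]1[C:5](C#N)=[C:3]2C#N>>CCC[c:8]1[cH:7][cH:6][c:3](C#N)[c:5](C#N)[cH:2]1.[CH2:11]=[CH2:1]`?

As drawn, from left to right, this step is a retro-Diels-Alder loss of an alkene from a bicyclooctadiene to an arene.

What has to break? C6-C11 and C2-C1 break, two carbon-carbon single bonds. The drawing shows no new bond between atoms that were apart in the reactant; every other change lies in a bond already present.

What is the reactant? It is a bicyclic hydrocarbon frame with two bridgehead carbons, C6 and C2, each bearing one hydrogen. Three bridges of two carbons each join them. C6 is bonded to C7, C3 and C11, and C2 is bonded to C8, C5 and C1. Of the three bridges, C7-C8 and C5-C3 are double bonds as drawn, and the bridge through C11 and C1 is saturated.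

What sits on the bridges? C8 bears a propyl group and C7 a hydrogen. C3 and C5 each bear a cyano group. C11 and C1 are methylene carbons with two hydrogens each, and no substituent stands on them.

What becomes of the saturated bridge? C11 and C1 depart as ethene, the second product, and C1-C11 rises to a double bond.

What is new in the larger product? C8, C7, C6, C3, C5 and C2 now form a six-membered benzene ring. C6-C7, C6-C3, C8-C2 and C2-C5 gain double-bond character, and C7-C8 and C5-C3 are now bonds of that ring. The propyl group on C8 stands across the ring from C3, and the two cyano groups stand on neighbouring carbons.

Both barriers are electronic energies in the gas phase, counted from the reactant at its lowest located minimum, on geometries from B3LYP-D3(BJ)/def2-SVP.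

31.4 kcal/mol at B3LYP-D3(BJ)/def2-SVP, 28.6 kcal/mol at B3LYP-D3(BJ)/def2-TZVP: this step's barrier moves by -2.8 kcal/mol between the two.

Its class, 78 steps computed alike, has a median of -2.5 kcal/mol for that change, with eight of ten from -2.8 kcal/mol to -2.1 kcal/mol: this step lies at the lower edge of that span.

For a next step of this class computed alike: add the class's median to the barrier at B3LYP-D3(BJ)/def2-SVP and allow for 0.4 kcal/mol: so near the sum came to the barrier at B3LYP-D3(BJ)/def2-TZVP in eight of ten or more of these steps.

Tried on this step: 28.9 kcal/mol expected, 28.6 kcal/mol found at B3LYP-D3(BJ)/def2-TZVP: off by 0.3 kcal/mol, inside the allowance. With the geometries unchanged, a better level, ωB97M-V/def2-TZVP, gives this step a barrier of 37.2 kcal/mol.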